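Look at this case with me, and start where the forecaster started: it could see the structures, the bonds that change, the level and the medium, while every number of the calculation stayed hidden. Here is the step as drawn: `C[C@H:2]1[O:3][C:4](=O)[CH2:7][CH:1]=[C:8]1Br>>C/[CH:2]=[C:8](/Br)[CH:1]=[CH2:7].O=[C:4]=[O:3]`. As drawn, from left to right, this step is a retro-hetero-Diels-Alder loss of carbon dioxide from a 3,6-dihydro-2-pyranone to a diene.

What can you read off the drawing? The drawn ring has six atoms. The methyl group stands on C2, the bromine on C8, and the carbonyl oxygen on C4. Two bonds break, C7-C4 and C2-O3. C7-C1 and C8-C2 each rise to a double bond, O3-C4 rises to a double bond, and C1-C8 drops to a single bond. C4 leaves with its two oxygens as carbon dioxide, and C7, C1, C8 and C2 make up the diene.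

What should all this cost? The forecaster reasoned that the price would be the two breaking sigma bonds. It reasoned that the only offset would come from delocalization in the cyclic transition state and from the stability of carbon dioxide. The forecaster concluded that the substituents would shift the barrier only mildly. The methyl group on C2 should lower the barrier a little, and the bromine on C8 should have a small net effect. For the geometry, the forecaster expected the more polar C2-O3 to be stretched further than C7-C4. It thought that C7-C4 would break a bit later because C4 would only need to gain cumulene character. The forecaster assumed that the energy change would be uphill, and it concluded that the transition state would be central.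

Now open the calculation: what follows is electronic energy at ωB97M-V/def2-TZVP on geometries from B3LYP-D3(BJ)/def2-SVP in the gas phase wherever nothing else is named, with each barrier counted from the minimum at the reactant end of the path.

How high is the climb? The calculation gives a barrier of 51.5 kcal/mol in electronic energy above the minimum at the reactant end of the path at ωB97M-V/def2-TZVP//B3LYP-D3(BJ)/def2-SVP in the gas phase. The blind forecast of 42.0 kcal/mol for the barrier in electronic energy above the minimum at the reactant end of the path at ωB97M-V/def2-TZVP//B3LYP-D3(BJ)/def2-SVP in the gas phase was 9.5 kcal/mol too low.

And the energy balance of the step? Next comes a reaction energy of 2.0 kcal/mol in electronic energy between the minima at the two ends of the path at ωB97M-V/def2-TZVP//B3LYP-D3(BJ)/def2-SVP in the gas phase.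

Now take the carbon-carbon bond that breaks. The optimised structures have C7-C4 measuring 1.52 Å at the reactant end of the path and C7-C4 measuring 1.80 Å at the transition state. The forecast of 2.15 Å for C7-C4 was 0.35 Å too long.

What of the carbon-oxygen bond? The same path shows C2-O3 measuring 1.44 Å at the reactant end of the path and C2-O3 measuring 2.20 Å at the transition state. The forecast of 2.25 Å for C2-O3 was 0.05 Å too long, which counts as a hit.

The motion over the top comes next. The calculation characterises it by a single imaginary frequency of 569i cm-1, and of the stretching of the two breaking bonds in the imaginary mode, C7-C4 makes up 67%.

How far have the bonds come? Here by bond order is meant the Wiberg bond order in the IAO basis, by charge the IAO charge, at B3LYP-D3(BJ)/def2-SVP. The bond order of C7-C4 at the transition state, 0.58, is larger than that of C2-O3, 0.26. Along the remaining ring bonds you find C7-C1 with a bond order of 1.31 at the transition state, C8-C2 with a bond order of 1.41 and C1-C8 with a bond order of 1.43. In the departing fragment there is O3-C4 with a bond order of 1.53. C7-C4 has covered 40% of the way to its product bond order, and C2-O3 has covered 72% of the way to its product bond order. The path has a single stage, and along the path C2-O3 changes before C7-C4. On average the two breaking bonds stand at 56% of their change in bond order at the transition state, with a synchronicity of 0.71 at the transition state.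

And the position of the saddle point on the path? The blind forecast that the transition state would be central holds: the saddle point is central.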